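`c1ccc([CH:8]=[N+:9]=[N-:7])cc1.NC(=O)[CH:3]=[CH2:6]`

Two bonds have to be made, C8-C6 and N7-C3, and two drawn double bonds, C8-N9 and C6-C3, have to give up their second link, as the drawing shows: `c1ccc([CH:8]=[N+:9]=[N-:7])cc1.NC(=O)[CH:3]=[CH2:6]>>NC(=O)[C@@H:3]1[N:7]=[N:9][C@H:8](c2ccccc2)[CH2:6]1`. The step drawn here, read from left to right, is a 1,3-dipolar cycloaddition of a diazo compound to an alkene.

The diazo partner is phenyldiazomethane, `[N-:7]=[N+:9]=[CH:8]c1ccccc1`, a chain of C8, N9 and N7. C8 carries a phenyl ring and one hydrogen. As drawn, C8 is double-bonded to N9 and N9 is double-bonded to N7, with a formal positive charge on N9 and a formal negative charge on N7.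

The alkene is acrylamide, `[CH2:6]=[CH:3]C(N)=O`. Its two alkene carbons differ: C6 is a bare methylene end with two hydrogens, while C3 carries one hydrogen and the amide group, whose nitrogen has no substituent.

C8-C6 forms between the carbon end of the diazo chain and the methylene end of the alkene. N7-C3 forms between the terminal nitrogen and the alkene carbon that holds the amide group. C8-N9 drops to a single bond, and C6-C3 drops to a single bond. N7-N9 is drawn double on both sides of the arrow. The phenyl ring and the amide group take no part in the bond changes as drawn.

The product, `NC(=O)[C@H:3]1[CH2:6][C@@H:8](c2ccccc2)[N:9]=[N:7]1`, is a neutral five-membered ring of three carbons and two nitrogens. C3 now bears the amide group and C8 the phenyl ring, each with one hydrogen, and C6 is a ring methylene between them. C3 and C8 are drawn as stereocentres.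

The geometries come from B3LYP-D3(BJ)/def2-SVP; the barriers, electronic energies in the gas phase, count from the separated molecules. Between B3LYP/def2-SVP and B3LYP-D3(BJ)/def2-SVP this step's barrier moves by -8.3 kcal/mol: from 13.1 kcal/mol to 4.8 kcal/mol. The class's own record, 633 steps computed alike: a median move of -8.4 kcal/mol, eight of ten from -10.2 kcal/mol to -6.8 kcal/mol: this step lies inside that span. In eight of ten or more of these steps the class's median, added to the barrier at B3LYP/def2-SVP, gave the barrier at B3LYP-D3(BJ)/def2-SVP to within 1.8 kcal/mol: on a next step of the class computed alike allow for that much. This step's own sum, 4.7 kcal/mol, misses its barrier at B3LYP-D3(BJ)/def2-SVP by 0.1 kcal/mol: within the allowance.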